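What could the forecaster see? It saw the structures, the bonds that change, the level, the medium and what was asked. It saw no number of the calculation: no distance, no bond order, no energy. The step, as drawn, is `N#Cc1cccc([C@@H:3]2[CH:2]=[CH:8][CH2:6][O:1][S@@:7]2=O)c1>>N#Cc1cccc(/[CH:3]=[CH:2]/[CH:8]=[CH2:6])c1.O=[S:7]=[O:1]`. As drawn, from left to right, this step is a retro-hetero-Diels-Alder loss of sulfur dioxide from a sultine to a diene.

What can anyone read off the drawing? The ring of the reactant has six atoms: C3, C2, C8, C6, O1 and S7. C3 carries the aryl ring with its cyano group at the meta position, and S7 carries a further oxygen. On the product side C3-S7 and C6-O1 break. C2-C8 drops to a single bond, while C3-C2, C8-C6 and O1-S7 each rise to a double bond.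

What can reasoning alone add to that? From these structures the forecaster reasoned that the carbon-sulfur bond was long and weak to begin with. It expected C3-S7 to stretch readily because the aryl ring at C3 should spread the character building up there. The forecaster judged the allylic C6-O1 to be the stronger bond and thought it should stretch less. The forecaster argued that diene conjugation reaching into the aryl ring should keep the barrier down. It pictured the transition state sitting roughly midway along the path.

Those are expectations, and each needs checking. What has to be established at the outset is whether a single saddle point links the two ends. The path has a single stage, and its saddle point has a single imaginary frequency of 417i cm-1.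

Next, how far apart have the atoms of the breaking bonds moved? For the carbon-sulfur bond, the calculation has a C3-S7 distance of 1.90 Å at the reactant end of the path and a C3-S7 distance of 2.37 Å at the transition state. The forecast of 2.48 Å for C3-S7 came out 0.11 Å too long, which counts as a hit. Now the carbon-oxygen bond: the optimised structures have a C6-O1 distance of 1.43 Å at the reactant end of the path and a C6-O1 distance of 1.89 Å at the transition state. The forecast of 2.02 Å for C6-O1 came out 0.13 Å too long, which counts as a hit.

A distance alone leaves open how much bond remains, and that needs a second measure. The bond orders are of Wiberg's kind, in the IAO basis and the charges are IAO charges, at B3LYP-D3(BJ)/def2-SVP. The saddle point has C3-S7 with a bond order of 0.34 at the transition state and C6-O1 with a bond order of 0.46. What of the other bonds? Along the carbon chain the same structure has C3-C2 with a bond order of 1.34 and C8-C6 with a bond order of 1.37, beside C2-C8 with a bond order of 1.48. At sulfur it has O1-S7 with a bond order of 1.09.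

Does charge shift on the way? The path shows a charge of -0.56 e on O1 at the reactant end of the path, then a charge of -0.66 e on O1 at the transition state. For sulfur it shows a charge of 1.24 e on S7 at the reactant end of the path, then a charge of 1.23 e on S7 at the transition state. At one carbon end it shows a charge of -0.25 e on C3 at the reactant end of the path, then a charge of -0.19 e on C3 at the transition state. At the other it shows a charge of -0.06 e on C6 at the reactant end of the path, then a charge of -0.11 e on C6 at the transition state.

Which motion carries the system over the saddle? C3-S7 makes up 14% of the stretching of the two breaking bonds in the imaginary mode, and C6-O1 makes up 86% of the stretching of the two breaking bonds in the imaginary mode. How far along are the two breaking bonds at that point? C3-S7 stands at 59% of its change in bond order at the transition state, and C6-O1 stands at 52% of its change in bond order. On average the two breaking bonds stand at 56% of their change in bond order. The blind forecast that the transition state would be central holds: the transition state is central.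

Only the energies remain. The level is PBE0-D3(BJ)/def2-TZVP//B3LYP-D3(BJ)/def2-SVP in the gas phase and the energies are given in electronic energy, unless something else is named; a barrier is counted from the minimum at the reactant end of the path. What separates the two ends of the path? The calculation gives a reaction energy in electronic energy between the minima at the two ends of the path at PBE0-D3(BJ)/def2-TZVP//B3LYP-D3(BJ)/def2-SVP in the gas phase that comes to 6.3 kcal/mol. Does the medium matter for the height? Going from the gas phase to the SMD (solvation model based on density) continuum model of toluene at B3LYP-D3(BJ)/def2-SVP, in electronic energy, moves the barrier, counted from the reactant at its lowest located minimum, by 0.5 kcal/mol, which counts as about the same. Going from the gas phase to the SMD (solvation model based on density) continuum model of acetonitrile at B3LYP-D3(BJ)/def2-SVP, in electronic energy, moves the barrier, counted from the reactant at its lowest located minimum, by 1.0 kcal/mol, which counts as about the same. How high, then, is the saddle point, and how much hangs on the method? With the saddle point and the minima on both sides kept as optimised at B3LYP-D3(BJ)/def2-SVP, the barrier in electronic energy above the minimum at the reactant end of the path in the gas phase comes to 18.5 kcal/mol at B3LYP-D3(BJ)/def2-SVP, 13.9 kcal/mol at B3LYP-D3(BJ)/def2-TZVP, 24.0 kcal/mol at PBE0-D3(BJ)/def2-SVP, 24.0 kcal/mol at ωB97M-V/def2-TZVP and 19.9 kcal/mol at PBE0-D3(BJ)/def2-TZVP. The blind forecast of 23.0 kcal/mol for the barrier in electronic energy above the minimum at the reactant end of the path at PBE0-D3(BJ)/def2-TZVP//B3LYP-D3(BJ)/def2-SVP in the gas phase came out 3.1 kcal/mol too high.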